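Which bonds have to be made and which broken in `FC(F)(F)c1cccc(/[CH:1]=[CH:2]\[CH2:9][N:6]=[N+:8]=[N-:4])c1>>FC(F)(F)c1cccc([C@H:1]([N:4]=[N+:8]=[N-:6])[CH:2]=[CH2:9])c1`?

N4-C1 forms and N6-C9 breaks: those are the two bonds that the drawing marks as new and as gone.

As drawn, from left to right, this step is a [3,3]-sigmatropic shift of an allylic azide (Winstein rearrangement).

Start with the reactant, `[N-:4]=[N+:8]=[N:6][CH2:9]/[CH:2]=[CH:1]\c1cccc(C(F)(F)F)c1`. A chain of three carbons, C1, C2 and C9, stands on a benzene ring, and the ring also carries a trifluoromethyl group, meta to the chain. C1 is bonded to the ring and bears one hydrogen. It is joined by a double bond to C2, which also bears one hydrogen. That double bond is drawn cis: the benzene ring on C1 and C9 on C2 lie on the same side of it. C9 is a methylene carbon, bonded to C2 and to N6. The azide group is a chain of three nitrogens: N6 is the one on carbon, N8 stands in the centre with the formal plus charge, and N4 is the free end with the formal minus charge.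

Now the product, `[CH2:9]=[CH:2][C@@H:1]([N:4]=[N+:8]=[N-:6])c1cccc(C(F)(F)F)c1`. Here N4 is the nitrogen on carbon, and N6 is the free end with the formal minus charge. C1 bears four different groups: the benzene ring, a hydrogen, N4 and C2. It is a stereocentre, drawn in one configuration. C2-C1 drops to a single bond and C9-C2 rises to a double bond. C9 has become a methylene end with two hydrogens, and it has no bond to nitrogen.

Each reaction energy is taken between the reactant and the product, each at its lowest located minimum; the comparison is of electronic energies in the gas phase; both levels are run on one set of geometries, from B3LYP-D3(BJ)/def2-SVP.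

From B3LYP-D3(BJ)/def2-SVP to ωB97M-V/def2-TZVP this step's reaction energy goes from 2.6 kcal/mol to 0.3 kcal/mol: a shift of -2.3 kcal/mol.

In this class, with 108 steps counted, the same change of level shifts the reaction energy by -1.6 kcal/mol in the median, by -2.5 kcal/mol to -0.5 kcal/mol in eight of ten; this step is among those counted and lies inside that span.

With a further step of this class in hand, its reaction energy at B3LYP-D3(BJ)/def2-SVP less 1.6 kcal/mol stands for the one at ωB97M-V/def2-TZVP, give or take 1.1 kcal/mol, as far as that span reaches from the median; it is the shift's spread that the margin measures: how near either level comes to the true value is another matter.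

On this step: 2.6 kcal/mol less 1.6 kcal/mol gives 1.0 kcal/mol, where ωB97M-V/def2-TZVP gives 0.3 kcal/mol, 0.7 kcal/mol away, inside the margin.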